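On seeing `C[C@H:3]1[CH:4]=[C:2](c2ccco2)[CH2:6][N:1]=[N:7]1>>C/[CH:3]=[CH:4]/[C:2](c1ccco1)=[CH2:6].[N:1]#[N:7]`, the forecaster thought that the two bonds to be broken would sit in different environments.

As drawn, from left to right, this step is a retro-Diels-Alder loss of dinitrogen from a 3,6-dihydropyridazine to a diene.

What can be read off the drawing without any calculation? The ring has six atoms: C3, C4, C2, C6, N1 and N7, with N1 and N7 joined by a double bond. C3 carries a methyl group, C6 is a bare methylene, and the furan ring stands on C2. C3-N7 and C6-N1 break, C4-C2 drops to a single bond, C3-C4 and C2-C6 rise to double bonds, and N1-N7 ends as the triple bond of dinitrogen. How far each of these changes has gone at the saddle point, and what the passage costs, the drawing leaves open.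

The forecaster reasoned that a secondary carbon like C3 would bear partial positive or radical character better than C6. It thought that the furan ring on the central carbon C2 would add little help to a charge or spin at the end of the allyl fragment. C3-N7 should therefore be the longer bond at the saddle point, and C6-N1 should stay the shorter one. The forecaster expected a large driving force from the release of dinitrogen. It reasoned that so strongly downhill a step should still look much like the reactant at its saddle point. The forecaster concluded that the saddle point would be early, with both bonds stretched only moderately. The forecaster thought that a ring of this kind would be labile. It guessed one figure for the barrier and one for each of the two lengths.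

What has to be known before any figure means anything? Whether one saddle point links the two sides, or whether a halt lies between them. The path runs in one stage, with a single imaginary frequency of 508i cm-1. And which bonds move in that mode? C3-N7 makes up 53% of the stretching of the two breaking bonds in the imaginary mode, and C6-N1 makes up 47% of the stretching of the two breaking bonds in the imaginary mode.

The energies come next, and they need their convention stated. The level is M06-2X/def2-TZVP//B3LYP-D3(BJ)/def2-SVP in the gas phase and the energies are given in electronic energy, unless something else is named; a barrier is counted from the reactant at its lowest located minimum. How much lies between the two sides? The calculation gives a reaction energy of -34.6 kcal/mol in electronic energy between the separate, relaxed molecules of the two sides at M06-2X/def2-TZVP//B3LYP-D3(BJ)/def2-SVP in the gas phase. What has to be paid on the way? In the calculation the climb comes to a 12.4 kcal/mol barrier in electronic energy above the reactant at its lowest located minimum at M06-2X/def2-TZVP//B3LYP-D3(BJ)/def2-SVP in the gas phase. The blind forecast of 22.0 kcal/mol for the barrier in electronic energy above the reactant at its lowest located minimum at M06-2X/def2-TZVP//B3LYP-D3(BJ)/def2-SVP in the gas phase was 9.6 kcal/mol too high.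

The sceptic now goes to the geometry, one breaking bond at a time. The optimised path runs from a C3-N7 distance of 1.52 Å at the reactant end of the path to a C3-N7 distance of 1.90 Å at the transition state. The forecast of 2.15 Å for C3-N7 was 0.25 Å too long. On the other side of the ring stand a C6-N1 distance of 1.50 Å at the reactant end of the path and a C6-N1 distance of 1.75 Å at the transition state. The forecast of 1.95 Å for C6-N1 was 0.20 Å too long. Set side by side, C3-N7 at the transition state, 1.90 Å, is longer than C6-N1, 1.75 Å.

Distances alone leave the electrons unaccounted for, and that question needs a measure. Bond orders are Wiberg bond orders in the IAO basis and charges are IAO charges, at B3LYP-D3(BJ)/def2-SVP. The breaking pair shows C3-N7 with a bond order of 0.53 at the transition state and C6-N1 with a bond order of 0.65. The three carbon-carbon links of the coming diene stand at C3-C4 with a bond order of 1.30, C2-C6 with a bond order of 1.21 and C4-C2 with a bond order of 1.48. Between the two nitrogens stands N1-N7 with a bond order of 2.34. What does that come to for each breaking bond on its own scale? C3-N7 stands at 43% of its change in bond order, and C6-N1 stands at 32% of its change in bond order. The two breaking bonds have made 38% of their change in bond order on average, with a synchronicity of 0.86 at the transition state.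

That leaves the position of the saddle point along the path. The blind forecast that the transition state would be early holds: the saddle point is early.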